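I start from the labelled ketone, `O=[C:5]1[CH2:7][CH2:2][C@@H:1]1c1ccccn1`. C1 carries the pyridine ring, attached through the ring carbon beside the nitrogen. C1 is also bonded to C5, the carbonyl carbon. C7 is a methylene carbon on C5, and C2 is a methylene carbon on C1. C7 and C2 are bonded to each other, and the drawn ketone is a four-membered ring. Now I write the whole step down: `O=[C:5]1[CH2:7][CH2:2][C@@H:1]1c1ccccn1>>O=[C:5]=[CH2:7].c1ccc([CH:1]=[CH2:2])nc1`.

As drawn, from left to right, this step is a [2+2] cycloreversion of a cyclobutanone to a ketene and an alkene.

I read the bonds off that drawing. C7-C2 breaks. C1-C5 breaks. C7-C5 rises to a double bond, and C2-C1 rises to a double bond. The oxygen stays on C5, and the pyridine ring stays on C1.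

The structures come from one optimisation, at B3LYP-D3(BJ)/def2-SVP in gas phase: the saddle point and the minima on both sides. Every other level is a single point on those structures. How high is the saddle point at each level? What does each level give for the two sides? How far does each barrier stand from the one at the geometry's own level?

Unless something else is named, an energy here is an electronic energy at B3LYP-D3(BJ)/def2-SVP in the gas phase, and a barrier is counted from the reactant at its lowest located minimum.

I begin with the optimisation's own level, where the calculation finds a 48.6 kcal/mol barrier in electronic energy above the reactant at its lowest located minimum at B3LYP-D3(BJ)/def2-SVP in the gas phase. Now the single points. I take a 49.3 kcal/mol barrier in electronic energy above the reactant at its lowest located minimum at B3LYP/6-31G(d)//B3LYP-D3(BJ)/def2-SVP in the gas phase. On that same basis set comes a 54.3 kcal/mol barrier in electronic energy above the reactant at its lowest located minimum at M06-2X/6-31G(d)//B3LYP-D3(BJ)/def2-SVP in the gas phase. Back on the basis set of the optimisation stands a 54.1 kcal/mol barrier in electronic energy above the reactant at its lowest located minimum at PBE0-D3(BJ)/def2-SVP//B3LYP-D3(BJ)/def2-SVP in the gas phase. One basis set serves the two remaining levels, and I start that pair with a 53.1 kcal/mol barrier in electronic energy above the reactant at its lowest located minimum at ωB97M-V/def2-TZVP//B3LYP-D3(BJ)/def2-SVP in the gas phase. Beside it I put a 54.0 kcal/mol barrier in electronic energy above the reactant at its lowest located minimum at ωB97X-D/def2-TZVP//B3LYP-D3(BJ)/def2-SVP in the gas phase.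

Now the two sides of the step. I note a reaction energy in electronic energy between the separate, relaxed molecules of the two sides at B3LYP-D3(BJ)/def2-SVP in the gas phase that comes to 25.2 kcal/mol. Next I write a reaction energy in electronic energy between the separate, relaxed molecules of the two sides at B3LYP/6-31G(d)//B3LYP-D3(BJ)/def2-SVP in the gas phase that comes to 21.8 kcal/mol. Then comes a reaction energy in electronic energy between the separate, relaxed molecules of the two sides at M06-2X/6-31G(d)//B3LYP-D3(BJ)/def2-SVP in the gas phase that comes to 29.8 kcal/mol. The fourth entry is a reaction energy in electronic energy between the separate, relaxed molecules of the two sides at PBE0-D3(BJ)/def2-SVP//B3LYP-D3(BJ)/def2-SVP in the gas phase that comes to 34.2 kcal/mol. The pair on the shared basis set gives a reaction energy in electronic energy between the separate, relaxed molecules of the two sides at ωB97M-V/def2-TZVP//B3LYP-D3(BJ)/def2-SVP in the gas phase that comes to 25.3 kcal/mol, and a reaction energy in electronic energy between the separate, relaxed molecules of the two sides at ωB97X-D/def2-TZVP//B3LYP-D3(BJ)/def2-SVP in the gas phase that comes to 25.8 kcal/mol.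

Now I set each barrier against the optimisation's own level, in the same order. To begin, in electronic energy in the gas phase, the change from B3LYP-D3(BJ)/def2-SVP to B3LYP/6-31G(d)//B3LYP-D3(BJ)/def2-SVP moves the barrier, counted from the reactant at its lowest located minimum, by 0.7 kcal/mol, which counts as about the same. Next, in electronic energy in the gas phase, the change from B3LYP-D3(BJ)/def2-SVP to M06-2X/6-31G(d)//B3LYP-D3(BJ)/def2-SVP raises the barrier, counted from the reactant at its lowest located minimum, by 5.7 kcal/mol. Then, in electronic energy in the gas phase, the change from B3LYP-D3(BJ)/def2-SVP to PBE0-D3(BJ)/def2-SVP//B3LYP-D3(BJ)/def2-SVP raises the barrier, counted from the reactant at its lowest located minimum, by 5.6 kcal/mol. For the pair, in electronic energy in the gas phase, the change from B3LYP-D3(BJ)/def2-SVP to ωB97M-V/def2-TZVP//B3LYP-D3(BJ)/def2-SVP raises the barrier, counted from the reactant at its lowest located minimum, by 4.5 kcal/mol. To close the list, in electronic energy in the gas phase, the change from B3LYP-D3(BJ)/def2-SVP to ωB97X-D/def2-TZVP//B3LYP-D3(BJ)/def2-SVP raises the barrier, counted from the reactant at its lowest located minimum, by 5.4 kcal/mol.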